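`Cl[C:4]([CH:3]=[C:10]=[O:6])=[O:5].FC(F)(F)[C:9]#[CH:1]>>FC(F)(F)[c:9]1[c:10](=[O:6])[cH:3][c:4](Cl)[o:5][cH:1]1`

`Cl[C:4]([CH:3]=[C:10]=[O:6])=[O:5].Cl[C:9]#[CH:1]>>Cl[c:4]1[cH:3][c:10](=[O:6])[c:9](Cl)[cH:1][o:5]1`

One class holds both reactions shown: taken from left to right as drawn, either one is a [4+2] cycloaddition of an alpha-oxoketene with an alkyne to a 4H-pyran-4-one.

The same alpha-oxoketene stands on the left in both reactions. In it, C4 carries the chlorine and a double bond to O5, and C3, with its hydrogen, links C4 to the ketene carbon C10, which holds O6. The other molecule on the left is an alkyne with a hydrogen on C1 and the varied group on C9: a trifluoromethyl group in the trifluoromethyl member, a chlorine in the chloro member. On the right, each member has one molecule, built on a six-membered ring with one oxygen in it. Read round, the ring runs O5, C1, C9, C10, C3, C4, and O6 is a carbonyl oxygen outside it on C10. The right-hand side has two bonds that the left-hand side lacks: O5-C1 and C10-C9. No pair of bonded atoms comes apart. O5-C4 drops to a single bond, C3-C10 drops to a single bond, and C1-C9 is triple on the left and double on the right. C4-C3 rises to a double bond. The one group that changes stands on C9 on both sides: directly on an atom whose bonds change, the one that takes the new bond to C10, and next to C1, the atom that takes the new bond to O5.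

In the solvent model no structure is relaxed again: reactants and products stand as optimised in the gas phase; only the medium changes; the reaction energies stay electronic and at B3LYP-D3(BJ)/def2-SVP; either member's reaction energy is a difference between the separate, relaxed molecules of the two sides: right-hand side less left-hand side; two reaction energies within 1.0 kcal/mol of each other are too close to call; otherwise the more negative one is named as the lower.

In the gas phase the trifluoromethyl member shows a reaction energy of -54.7 kcal/mol, the chloro member one of -53.7 kcal/mol: a difference of 1.0 kcal/mol, too close to call.

In a conductor-like polarizable continuum model of toluene the reaction energy of the trifluoromethyl member is -54.7 kcal/mol and that of the chloro member -53.6 kcal/mol: the trifluoromethyl member is lower in reaction energy by 1.1 kcal/mol.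

Subtracting the trifluoromethyl member's reaction energy from the chloro member's gives the energy of a formal exchange: the chloro member's reaction forwards, the trifluoromethyl member's backwards.

The step from the gas phase to the conductor-like model of toluene changes the reaction energy of the trifluoromethyl member by 0.0 kcal/mol and that of the chloro member by +0.1 kcal/mol; the difference reads +1.0 kcal/mol in the gas phase and +1.1 kcal/mol in the conductor-like model of toluene and so changes by 0.1 kcal/mol.

From 229 reactions of this class 333 pairs were formed and counted: one reaction energy shifts by 0.6 kcal/mol and a pair's difference by 0.2 kcal/mol (median sizes); in eight pairs out of ten the difference changes by 0.5 kcal/mol at most; 217 pairs can be ranked in the gas phase, and in the conductor-like model of toluene the ranking is unchanged in 207, reversed in none and lost, as too close, in 10; this pair was itself counted.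

On a further pair from this class, the difference in the conductor-like model of toluene can be put equal to the one in the gas phase, a rule that is off by 0.5 kcal/mol or less eight times out of ten; the ranking is kept in 207 of 217 ranked pairs; one reaction energy alone shifts by 0.6 kcal/mol in the median, at least double the 0.2 kcal/mol of a difference; the accuracy of the continuum model is not what these counts test.

This pair: a change of 0.1 kcal/mol in the difference, within the 0.5 kcal/mol that covers eight pairs in ten; the call is too close in the gas phase; in the conductor-like model of toluene the lower reaction energy belongs to the trifluoromethyl member.

How often such an estimate holds was counted on some computed cases of the class; for further cases it may hold less often.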